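`COC(=O)C[N+:9](=[CH2:4])[O-:7].C[CH:1]=[CH2:8]>>COC(=O)C[N:9]1[CH2:4][CH2:8][C@@H:1](C)[O:7]1`

`c1ccc([N+:9](=[CH2:4])[O-:7])cc1.C[CH:1]=[CH2:8]>>C[C@@H:1]1[O:7][N:9](c2ccccc2)[CH2:4][CH2:8]1`

One class holds both reactions shown: taken from left to right as drawn, either one is a 1,3-dipolar cycloaddition of a nitrone to an alkene.

Same in both: the alkene on the left, with a methyl group on C1 and C8 as its methylene end, and the nitrone core, where N9 carries the formal plus charge, is double-bonded to the methylene carbon C4 and is single-bonded to O7, which carries the formal minus charge. Each left-hand side is two separate molecules, the nitrone and the alkene. Each right-hand side is one molecule with a five-membered ring, running N9, C4, C8, C1, O7 and back to N9, and with no formal charges. For both members, C4-C8 forms and O7-C1 forms. C4-N9 drops to a single bond, and C8-C1 drops to a single bond. The one changed group is the substituent on N9. In the (methoxycarbonyl)methyl member it is a methylene carbon bearing a methyl ester, and that ester stands one carbon away from N9. In the phenyl member it is a phenyl ring joined through one ring carbon. On both sides of each reaction the group sits on N9, an atom whose bonds change.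

Right-hand side less left-hand side, taken between the separate, relaxed molecules of the two sides: that is either member's reaction energy; neither the kind of energy nor the medium changes: each number is an electronic reaction energy in the gas phase; a difference of 1.0 kcal/mol or less is too close to call; above that, the lower reaction energy is the more negative or less positive one; the structures of reactants and products were optimised once, at B3LYP-D3(BJ)/def2-SVP, and both levels use them.

The reaction energies at M06-2X/def2-TZVP are -37.6 kcal/mol (the (methoxycarbonyl)methyl member) and -39.8 kcal/mol (the phenyl member): the phenyl member is lower in reaction energy by 2.2 kcal/mol.

The (methoxycarbonyl)methyl member has a reaction energy of -38.3 kcal/mol at ωB97M-V/def2-TZVP, the phenyl member one of -40.5 kcal/mol; the difference comes to 2.2 kcal/mol, and the lower value belongs to the phenyl member.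

The difference, the phenyl member's reaction energy less the (methoxycarbonyl)methyl member's, is itself a reaction energy: that of a formal exchange, the phenyl member's reaction run forwards and the (methoxycarbonyl)methyl member's run backwards.

On going from M06-2X/def2-TZVP to ωB97M-V/def2-TZVP the reaction energy of the (methoxycarbonyl)methyl member shifts by -0.7 kcal/mol, the one of the phenyl member by -0.7 kcal/mol; the difference is -2.2 kcal/mol both times: unchanged to the tenth.

From 643 reactions of this class 534 pairs were formed and counted: the median sizes are 1.7 kcal/mol for the shift of a reaction energy and 0.3 kcal/mol for the change of a difference; in eight pairs out of ten the change stays at 0.6 kcal/mol or less; of 381 pairs with a lower member at M06-2X/def2-TZVP, that member is still the lower at ωB97M-V/def2-TZVP in 357, the other one in none, and the call is too close in 24; this pair is one of the pairs counted for the class.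

For a pair of the class that was not counted, the difference at M06-2X/def2-TZVP serves as the estimate at ωB97M-V/def2-TZVP, to within 0.6 kcal/mol eight times out of ten; in 357 of the 381 ranked pairs the lower member stays the same; for a single reaction energy the median shift is 1.7 kcal/mol: at least twice a difference's 0.3 kcal/mol; what is measured is the change of level, not the error of either level.

In this pair the difference is the same to the tenth at both settings, within the rule's 0.6 kcal/mol; the phenyl member stays the lower member, at M06-2X/def2-TZVP and at ωB97M-V/def2-TZVP.

How often such an estimate holds was counted on some computed cases of the class; for further cases it may hold less often.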